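`[H]/N=C1/[CH-:1][C@H:8](N)[N+:4]1=C`

The bonds to be changed are C8-N4 and C1-C8 in the reaction `[H]/N=C1/[CH-:1][C@H:8](N)[N+:4]1=C>>[H]/N=C(/[CH:1]=[CH:8]/N)[N:4]=C`. In this step, as in every member of its class, a carbon-nitrogen bond breaks and a carbon-carbon single bond becomes a double bond; the members are steps that start from one molecule, all from a public data set and recomputed here. Membership goes by the changing bonds and by which of them share an atom, not by what else the molecule bears; the largest member has 10 non-hydrogen atoms. The reactant is an overall neutral four-membered ring made up of C1, C8, N4 and one unlabelled carbon, and it carries two opposite formal charges. C1 bears one hydrogen and the formal negative charge. N4 bears the formal positive charge; it is bonded to C8 and to the unlabelled ring carbon, and by a double bond to an exocyclic methylene group. C8 lies between C1 and N4 and is a stereocentre carrying one hydrogen and an amino group. The unlabelled ring carbon, joined to both C1 and N4, carries an exocyclic double bond to a nitrogen with one hydrogen. C8-N4 breaks, which opens the ring, and C1-C8 rises to a double bond. The product is a neutral open chain. Its new double bond joins C1, now with one hydrogen and the unlabelled carbon, to C8, now with one hydrogen and the amino group, and these two substituents are drawn trans. N4 is now a neutral nitrogen with two neighbours, the unlabelled carbon and the methylene carbon. In this class one molecule passes through the saddle point; level, geometries and harmonic frequencies: B3LYP-D3(BJ)/def2-SVP, gas phase; both barriers count from the minimum at the reactant end of the path. A barrier with zero-point energy is the electronic barrier plus the change in the energy that vibrations retain at absolute zero. In electronic energy the barrier is 2.0 kcal/mol, with zero-point energy 1.4 kcal/mol: this step's correction comes to -0.6 kcal/mol. Four in five of 74 counted steps of the class show a correction from -1.4 kcal/mol to -0.7 kcal/mol, median -1.1 kcal/mol; this step's correction lies over that range. A margin of 0.4 kcal/mol around the electronic barrier less 1.1 kcal/mol took in at least four in five of these steps: keep it for a further step. Tried on this step: 2.0 kcal/mol with 1.1 kcal/mol taken off comes to 0.9 kcal/mol; the calculation gives 1.4 kcal/mol: 0.5 kcal/mol off, outside the margin.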